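`Br/[CH:9]=[CH:6]/[CH:5]=[CH2:1].O=C1C=CC(=O)[CH:4]=[C:7]1Cl`

Let us draw the ring in which the bonds change: C1, C5, C6, C9, C4, C7, and back to C1, six reacting atoms at the saddle point, in the exo arrangement. The diene is `[CH2:1]=[CH:5]/[CH:6]=[CH:9]/Br`, with bromine on C9 and a plain methylene end at C1. Its partner is `O=C1C=CC(=O)[C:7](Cl)=[CH:4]1`, where C7 bears the chlorine and C4 a hydrogen. Written with labels, the whole step is `Br/[CH:9]=[CH:6]/[CH:5]=[CH2:1].O=C1C=CC(=O)[CH:4]=[C:7]1Cl>>O=C1C=CC(=O)[C@H:4]2[C@H:9](Br)[CH:6]=[CH:5][CH2:1][C@@:7]12Cl`.

We read the changes off the drawing. C1-C7 forms and C9-C4 forms. C1-C5 drops to a single bond, and C6-C9 drops to a single bond. C5-C6 rises to a double bond. C7-C4 drops to a single bond and ends as the shared edge of the two rings in `O=C1C=CC(=O)[C@]2(Cl)CC=C[C@@H](Br)[C@H]12`.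

Now we need an energy, and with it a convention: the level is B3LYP-D3(BJ)/def2-SVP in the gas phase and the energies are given in electronic energy, unless something else is named; a barrier is counted from the separated molecules. The saddle point and the minima on both sides are optimised there; every other level is a single point on those structures.

What is open? How does the barrier differ when we go to each of the other two levels, and by how much? And how high does it stand at each of the three?

We take the shifts before the barriers themselves. For the one level, set against B3LYP-D3(BJ)/def2-SVP, M06-2X/6-31G(d)//B3LYP-D3(BJ)/def2-SVP raises the barrier, counted from the separated molecules, by 3.2 kcal/mol, both in electronic energy in the gas phase. For the other, set against B3LYP-D3(BJ)/def2-SVP, ωB97M-V/def2-TZVP//B3LYP-D3(BJ)/def2-SVP raises the barrier, counted from the separated molecules, by 6.8 kcal/mol, both in electronic energy in the gas phase.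

Then the barriers, in the same order of levels. The geometry's own level yields a barrier of 12.6 kcal/mol in electronic energy above the separated molecules at B3LYP-D3(BJ)/def2-SVP in the gas phase. Next on the board we write a barrier of 15.8 kcal/mol in electronic energy above the separated molecules at M06-2X/6-31G(d)//B3LYP-D3(BJ)/def2-SVP in the gas phase. The third entry is a barrier of 19.4 kcal/mol in electronic energy above the separated molecules at ωB97M-V/def2-TZVP//B3LYP-D3(BJ)/def2-SVP in the gas phase.

The reaction energies get a corner of their own on the board. Between diene plus quinone and the bicyclic product the calculation finds a reaction energy in electronic energy between the separate, relaxed molecules of the two sides at B3LYP-D3(BJ)/def2-SVP in the gas phase that comes to -43.1 kcal/mol. Beside it stands a reaction energy in electronic energy between the separate, relaxed molecules of the two sides at M06-2X/6-31G(d)//B3LYP-D3(BJ)/def2-SVP in the gas phase that comes to -47.2 kcal/mol. And we close the column with a reaction energy in electronic energy between the separate, relaxed molecules of the two sides at ωB97M-V/def2-TZVP//B3LYP-D3(BJ)/def2-SVP in the gas phase that comes to -44.4 kcal/mol.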